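What happens at the atoms of the step `C[C:5]1=[CH:2][CH2:6][S:9](=O)(=O)[CH2:3][CH:4]=[C:1]1C(=O)C(F)(F)F>>C/[C:5]([CH:2]=[CH2:6])=[C:1](\C(=O)C(F)(F)F)[CH:4]=[CH2:3].O=[S:9]=O`, and what barrier does the calculation give for it? In `C[C:5]1=[CH:2][CH2:6][S:9](=O)(=O)[CH2:3][CH:4]=[C:1]1C(=O)C(F)(F)F`, S9 is a sulfonyl sulfur with two oxygen atoms, and it stands in a seven-membered ring between the methylene carbons C6 and C3. Next to C6 lies C2 and next to C3 lies C4, each with one hydrogen atom. C2 is double-bonded to C5, which bears a methyl group; C4 is double-bonded to C1, which bears a trifluoroacetyl group. C1 and C5 are joined by a single bond as drawn, and that bond closes the ring.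

As drawn, from left to right, this step is a cheletropic loss of sulfur dioxide from a 2,7-dihydrothiepine 1,1-dioxide to a hexa-1,3,5-triene whose middle double bond is cis along the chain. In the triene that forms, the chain runs cis through the middle double bond, so the two other groups on that bond, one of them a methyl group, stand cis to each other; whether the bond is labelled E or Z depends only on the priority ranks of its groups.

Two bonds break, C6-S9 and C3-S9, and S9 departs with its two oxygen atoms as sulfur dioxide, `O=[S:9]=O`. With both bonds to S9 gone, the ring is open, and the chain of `[CH2:6]=[CH:2]/[C:5](C)=[C:1](\[CH:4]=[CH2:3])C(=O)C(F)(F)F` remains. C6-C2 and C4-C3 each rise to a double bond, and C5-C1 rises to a double bond between the carbons bearing the methyl and trifluoroacetyl groups. C2-C5 and C1-C4 each drop to a single bond. C6 and C3 now bear no sulfur: each is a methylene end of the chain.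

On geometries from B3LYP-D3(BJ)/def2-SVP throughout: electronic energies in the gas phase, with barriers from the reactant at its lowest located minimum. 22.5 kcal/mol at B3LYP-D3(BJ)/def2-SVP, 27.7 kcal/mol at B3LYP-D3(BJ)/def2-TZVP: this step's barrier moves by +5.2 kcal/mol between the two. Computed alike, 137 steps of its class show a median move of +4.9 kcal/mol; eight of ten of those steps lie between +4.3 kcal/mol and +5.3 kcal/mol: this step lies inside that span. The B3LYP-D3(BJ)/def2-TZVP barrier of a next step computed alike is estimated from its B3LYP-D3(BJ)/def2-SVP barrier by adding the class's median, and 0.6 kcal/mol is the allowance: it held in eight of ten or more of these steps. The bare distance between this step's two barriers is 5.2 kcal/mol; the median puts the sum at 27.4 kcal/mol, a distance of 0.3 kcal/mol: within the allowance. This step is one of the 137 steps counted. This step's barrier is better taken from ωB97M-V/def2-TZVP, which on the same geometries gives 39.5 kcal/mol.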